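The reactant `CC(C)[C:8](=[O:3])[N:7](C)[SiH3:1]` carries a silyl group and a methyl group on N7, and N7 is joined to C8, which bears an isopropyl group and a double bond to O3. The reaction as drawn is `CC(C)[C:8](=[O:3])[N:7](C)[SiH3:1]>>CC(C)/[C:8]([O:3][SiH3:1])=[N:7]\C`. On the product side the silyl group stands on O3, and the methyl group stays on N7. Si1-O3 forms, Si1-N7 breaks, N7-C8 rises to a double bond and C8-O3 drops to a single bond. As drawn, from left to right, this step is a 1,3-shift of a silyl group from nitrogen to oxygen.

The forecaster reasoned that silicon would tolerate a bridge between nitrogen and oxygen by expanding its coordination. The forecaster expected that compressed angles at silicon and a partly disrupted amide delocalization would set the height of the barrier. For the energy of the whole step, two opposing effects were expected. The forecaster reasoned that a stronger silicon-oxygen bond would favour the product. The forecaster argued that losing the delocalization of the nitrogen lone pair into the carbonyl group would favour the reactant. The forecaster concluded that these effects would nearly cancel, and that the step would be uphill with the amide still preferred.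

How high is the climb to the saddle point? Barriers are counted from the minimum at the reactant end of the path; unless something else is named they are given in electronic energy, in the gas phase, at ωB97M-V/def2-TZVP//B3LYP-D3(BJ)/def2-SVP. On this path the calculation arrives at a barrier in electronic energy above the minimum at the reactant end of the path at ωB97M-V/def2-TZVP//B3LYP-D3(BJ)/def2-SVP in the gas phase that comes to 11.0 kcal/mol. The blind forecast of 30.0 kcal/mol for the barrier in electronic energy above the minimum at the reactant end of the path at ωB97M-V/def2-TZVP//B3LYP-D3(BJ)/def2-SVP in the gas phase came out 19.0 kcal/mol too high.

The same saddle point can be quoted at several levels of theory. Across those at hand, the barrier in electronic energy above the minimum at the reactant end of the path in the gas phase, always with the saddle point and the minima on both sides as optimised at B3LYP-D3(BJ)/def2-SVP, comes to 13.2 kcal/mol at B3LYP-D3(BJ)/def2-SVP, 12.4 kcal/mol at B3LYP-D3(BJ)/def2-TZVP, 14.6 kcal/mol at M06-2X/6-311+G(d,p), 12.2 kcal/mol at M06-2X/def2-TZVP and 11.0 kcal/mol at ωB97M-V/def2-TZVP. Within one functional, going from B3LYP-D3(BJ)/def2-SVP to B3LYP-D3(BJ)/def2-TZVP//B3LYP-D3(BJ)/def2-SVP, in electronic energy in the gas phase, moves the barrier, counted from the minimum at the reactant end of the path, by 0.8 kcal/mol, which counts as about the same. With a change of functional and basis set, going from B3LYP-D3(BJ)/def2-SVP to M06-2X/6-311+G(d,p)//B3LYP-D3(BJ)/def2-SVP, in electronic energy in the gas phase, raises the barrier, counted from the minimum at the reactant end of the path, by 1.4 kcal/mol.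

The path ends at the product `C/N=C(/O[SiH3])C(C)C`. The geometry's own level gives a 5.4 kcal/mol reaction energy in electronic energy between the minima at the two ends of the path at B3LYP-D3(BJ)/def2-SVP in the gas phase. The step carries a 3.9 kcal/mol reaction energy in electronic energy between the minima at the two ends of the path at ωB97M-V/def2-TZVP//B3LYP-D3(BJ)/def2-SVP in the gas phase. The blind forecast of 3.0 kcal/mol for the reaction energy in electronic energy between the minima at the two ends of the path at ωB97M-V/def2-TZVP//B3LYP-D3(BJ)/def2-SVP in the gas phase came out 0.9 kcal/mol too low, which counts as a hit.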